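`CC(C)[C:7]1=[C:9](C)[CH2:6]N(C)[CH2:4]1>>CC(C)[c:7]1[c:9](C)[cH:6]n(C)[cH:4]1.[H][H]`

`CN1[CH2:4][C:7](C(F)(F)F)=[C:9](C)[CH2:6]1>>Cn1[cH:4][c:7](C(F)(F)F)[c:9](C)[cH:6]1.[H][H]`

The pair shown is made of two reactions of a single class: from left to right as drawn, a loss of dihydrogen from a five-membered ring (a 1,4-elimination across the ring) each time.

One group separates the two structures: the isopropyl member carries an isopropyl group where the trifluoromethyl member carries a trifluoromethyl group. On the left of each reaction stands one molecule, a five-membered ring of four carbons and a nitrogen, with a double bond between C7 and C9. C4 and C6, the two ring carbons joined to the nitrogen, each carry two hydrogens, H4 on C4 and H6 on C6 among them. On the right stand two molecules: a pyrrole ring with one hydrogen each on C4 and C6, and dihydrogen, made up of H4 and H6. The same bonds change in both members. H4-H6 forms, while H4-C4 and C6-H6 break. In the ring, C4-C7 gains double-bond character, C9-C6 gains double-bond character, and C7-C9 drops to a single bond. The changed group sits on C7 on both sides of the reaction. That places it on an atom whose ring bonds change, next to C4, with C9 between it and C6.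

A difference of 1.0 kcal/mol or less is too close to call; above that, the lower reaction energy is the more negative or less positive one; a reaction energy is, for both members, the difference between the separate, relaxed molecules of the two sides, left-hand side subtracted from right-hand side; gas phase and electronic energy are common to the four reaction energies; the same structures, those optimised at B3LYP-D3(BJ)/def2-SVP, are used at both levels.

The isopropyl member has a reaction energy of 6.8 kcal/mol at B3LYP-D3(BJ)/def2-SVP, the trifluoromethyl member one of 3.7 kcal/mol; the two differ by 3.1 kcal/mol, with the trifluoromethyl member the lower.

Taken at ωB97M-V/def2-TZVP, the reaction energy is 8.7 kcal/mol in the isopropyl member's case and 5.4 kcal/mol in the trifluoromethyl member's, so that the trifluoromethyl member lies 3.3 kcal/mol lower.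

The difference, the trifluoromethyl member's reaction energy less the isopropyl member's, is what a formal exchange would cost or give: the trifluoromethyl member's reaction forwards together with the isopropyl member's backwards.

From B3LYP-D3(BJ)/def2-SVP to ωB97M-V/def2-TZVP, +1.9 kcal/mol is the shift of the isopropyl member's reaction energy and +1.7 kcal/mol that of the trifluoromethyl member's; with its sign, the difference is -3.1 kcal/mol before and -3.3 kcal/mol after the change, 0.2 kcal/mol apart.

In this class, where 213 pairs of 178 reactions are counted, 0.1 kcal/mol is the median size of a difference's change, 1.5 kcal/mol that of a reaction energy's shift; in eight pairs out of ten the change is 0.3 kcal/mol or less; a lower member can be named at B3LYP-D3(BJ)/def2-SVP in 88 pairs: at ωB97M-V/def2-TZVP the same member is lower in 83, the other in none, and the call is too close in 5; that count includes this pair.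

If the pair is a new one of this class, take the difference at ωB97M-V/def2-TZVP to be its value at B3LYP-D3(BJ)/def2-SVP: within 0.3 kcal/mol of that value eight times out of ten; in 83 of the 88 ranked pairs the lower member stays the same; one reaction energy alone shifts by 1.5 kcal/mol in the median, at least double the 0.1 kcal/mol of a difference; the 0.3 kcal/mol reflects how the differences scatter, not how accurate either level is.

Held against that rule, this pair's difference changes by 0.2 kcal/mol, within the rule's 0.3 kcal/mol; and the trifluoromethyl member keeps the lower reaction energy from B3LYP-D3(BJ)/def2-SVP to ωB97M-V/def2-TZVP.

How often such an estimate holds was counted on some computed cases of the class; for further cases it may hold less often.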